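The forecaster thought of a hydrogen shift the moment it saw the chain. The reactant `C=C/[CH:7]=[CH:1]\[CH:9]=[CH:6]/[CH2:2]c1ccc(C#N)cc1` is an open chain with a vinyl group on C7, double bonds at C1-C7 and C6-C9, and a methylene carbon, C2, that carries a benzene ring with a cyano group. The product `C=C[CH2:7]/[CH:1]=[CH:9]\[CH:6]=[CH:2]\c1ccc(C#N)cc1` has the former H2 on C7, which is now the methylene carbon, and C2 is a doubly bonded carbon attached to the ring. The H2-C7 bond forms and H2-C2 breaks. C2-C6 rises to a double bond and so does C9-C1, while C6-C9 drops to a single bond and so does C1-C7.

The forecaster reasoned that the hydrogen would travel over the five carbons from C2 to C7 in one cyclic movement. It expected the vinyl group and the aryl ring to stay outside that movement and only tune its energy. The forecaster thought the cyanophenyl ring on C2 would weaken the bond to H2, and that the cyano group would help take up the charge left behind. It also expected the new conjugation of the aryl ring in the product to pull the transition state down. The forecaster concluded that the barrier should sit under that of an unsubstituted pentadiene. It expected the hydrogen to lie close to midway between C2 and C7. The forecaster reasoned that the weaker benzylic bond would leave H2-C2 slightly shorter than H2-C7. It judged that the transition state would be central.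

How high is the climb? Energies are given in enthalpy at ωB97X-D/def2-SVP//B3LYP-D3(BJ)/def2-SVP in the gas phase, unless something else is named, and a barrier is counted from the reactant at its lowest located minimum. The calculation arrives at a barrier in enthalpy above the reactant at its lowest located minimum at ωB97X-D/def2-SVP//B3LYP-D3(BJ)/def2-SVP in the gas phase that comes to 33.4 kcal/mol. The blind forecast of 30.0 kcal/mol for the barrier in enthalpy above the reactant at its lowest located minimum at ωB97X-D/def2-SVP//B3LYP-D3(BJ)/def2-SVP in the gas phase lies 3.4 kcal/mol under the calculated value. For the step as a whole the computed figure is a reaction energy of 1.0 kcal/mol in enthalpy between the separate, relaxed molecules of the two sides at ωB97X-D/def2-SVP//B3LYP-D3(BJ)/def2-SVP in the gas phase.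

Does the hydrogen cross in one go? The path runs in one stage, through a saddle point with a single imaginary frequency of 1508i cm-1. Along the path H2-C2 and H2-C7 change together.

Where does the hydrogen sit at the top of the climb? The bond that breaks sets out with H2-C2 at 1.10 Å at the reactant end of the path. The optimised structure of the saddle point has H2-C2 at 1.42 Å at the transition state. The forecast of 1.40 Å for H2-C2 is 0.02 Å shorter than the calculated value and counts as a hit. The bond that forms ends up with H2-C7 at 1.11 Å at the product end of the path. In the optimised saddle point the figure is H2-C7 at 1.48 Å at the transition state. The forecast of 1.45 Å for H2-C7 is 0.03 Å shorter than the calculated value and counts as a hit. Side by side, H2-C2 at the transition state, 1.42 Å, is shorter than H2-C7, 1.48 Å.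

How far have the bonds come by that point? By bond order is meant the Wiberg bond order in the IAO basis, by charge the IAO charge, at B3LYP-D3(BJ)/def2-SVP. The transition state has H2-C2 with a bond order of 0.46 at the transition state and H2-C7 with a bond order of 0.42. In the carbon chain the structure has C2-C6 with a bond order of 1.33 and C9-C1 with a bond order of 1.49. Beside these stand C6-C9 with a bond order of 1.43 and C1-C7 with a bond order of 1.31. For the hydrogen's two bonds, H2-C2 has made 50% of its change in bond order, and H2-C7 has made 45% of its change in bond order. The motion at the top of the climb divides in this way: H2-C2 makes up 53% of the stretching of the two forming and breaking bonds in the imaginary mode, and H2-C7 makes up 47% of the stretching of the two forming and breaking bonds in the imaginary mode. The two forming and breaking bonds have made 47% of their change in bond order on average at the transition state. The blind forecast that the transition state would be central holds: the transition state is central.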